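Notes to self on what "the barrier" of one saddle point means, worked through on one step.

The reaction as drawn: `COC(=O)[C:7]#[N+:1][N-:9]C.CCOC[C:6]#[CH:3]>>CCOC[c:6]1[c:7](C(=O)OC)[n:1][n:9](C)[cH:3]1`. In the left-hand molecule, C7 carries the ester group and is triple-bonded to N1, which bears the formal positive charge. N1 is joined to N9, which bears the formal negative charge and a methyl group. The other molecule is a terminal alkyne: C6 carries the ethoxymethyl chain and C3 carries a hydrogen. As drawn, from left to right, this step is a 1,3-dipolar cycloaddition of a nitrile imine to an alkyne. Two bonds form, C7-C6 and N9-C3. In the product, C6, C7, N1, N9 and C3 make up a five-membered ring, and both triple bonds of the reactants are gone as drawn.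

What is open? How high is the saddle point between these two ends? How much does that number move when the same structures get their energies from another level? And where does the step end up?

Convention before any number: what follows is electronic energy at ωB97M-V/def2-TZVP on geometries from B3LYP-D3(BJ)/def2-SVP in the gas phase, with each barrier counted from the complex of the two partners, wherever nothing else is named. The saddle point, where the reacting atoms form a ring of five atoms, stands at a 12.6 kcal/mol barrier at ωB97M-V/def2-TZVP//B3LYP-D3(BJ)/def2-SVP in the gas phase, in electronic energy, above the complex of the two partners.

Now the level of theory, with the structures held fixed. One set of structures, the saddle point and the minima on both sides as optimised at B3LYP-D3(BJ)/def2-SVP, gives a barrier in electronic energy above the complex of the two partners in the gas phase of 11.2 kcal/mol at B3LYP-D3(BJ)/def2-SVP, 13.5 kcal/mol at M06-2X/6-311+G(d,p), 12.4 kcal/mol at M06-2X/6-31G(d) and 12.6 kcal/mol at ωB97M-V/def2-TZVP. Each of these can also be written as a shift against the level that produced the geometries, and two such shifts go in these notes. With B3LYP-D3(BJ)/def2-SVP as the reference, M06-2X/6-311+G(d,p)//B3LYP-D3(BJ)/def2-SVP gives a barrier, counted from the complex of the two partners, that is 2.3 kcal/mol higher, in electronic energy in the gas phase. With B3LYP-D3(BJ)/def2-SVP as the reference, M06-2X/6-31G(d)//B3LYP-D3(BJ)/def2-SVP gives a barrier, counted from the complex of the two partners, that is 1.2 kcal/mol higher, in electronic energy in the gas phase.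

Last comes the other end of the path, the ring product `CCOCc1cn(C)nc1C(=O)OC`. The step has a -108.2 kcal/mol reaction energy at B3LYP-D3(BJ)/def2-SVP in the gas phase, in electronic energy, between the minima at the two ends of the path. The path ends with a -112.1 kcal/mol reaction energy at ωB97M-V/def2-TZVP//B3LYP-D3(BJ)/def2-SVP in the gas phase, in electronic energy, between the minima at the two ends of the path.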